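I start with the ring in which the bonds change, and I read it from the reaction as drawn: `C1C[N+:4]([O-:9])=[CH:1]C1.CCOC[C:7]#[CH:2]>>CCOC[C:7]1=[CH:2][C@H:1]2CCC[N:4]2[O:9]1`. At the saddle point the reacting atoms form a ring of five: C1, C2, C7, O9 and N4. The step drawn here, read from left to right, is a 1,3-dipolar cycloaddition of a nitrone to an alkyne.

Now the partners, atom by atom. On the left, N4 carries a formal plus charge and O9 a formal minus charge. C1 is doubly bonded to N4. Three methylene groups close a ring of five atoms through C1 and N4. The other molecule has a triple bond between C2 and C7. C2 is the terminal carbon and keeps its hydrogen. C7 bears the ethoxymethyl group. Two bonds form: C1-C2 and O9-C7. C1-N4 drops to a single bond. C2-C7 is drawn triple on the left and double on the right. The product has two rings of five atoms, and they share the C1-N4 bond.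

The structures are settled, so I turn to the geometries. The saddle point and the minima on both sides were optimised at B3LYP-D3(BJ)/def2-SVP. Every other level is a single point on those geometries. How high is the barrier at each level? What does each change of level do to it? What becomes of the reaction energy?

Unless something else is named, barriers are counted from the separated molecules and given in electronic energy, in the gas phase, at B3LYP-D3(BJ)/def2-SVP.

I take the shifts one level at a time. I begin with the level that keeps the functional and swaps the basis set. In electronic energy in the gas phase, the change from B3LYP-D3(BJ)/def2-SVP to B3LYP-D3(BJ)/6-31G(d)//B3LYP-D3(BJ)/def2-SVP moves the barrier, counted from the separated molecules, by 0.8 kcal/mol: the two values count as about the same. Now functional and basis set change at once. In electronic energy in the gas phase, the change from B3LYP-D3(BJ)/def2-SVP to M06-2X/def2-TZVP//B3LYP-D3(BJ)/def2-SVP raises the barrier, counted from the separated molecules, by 6.3 kcal/mol. I keep that basis set and take the next functional. In electronic energy in the gas phase, the change from B3LYP-D3(BJ)/def2-SVP to PBE0-D3(BJ)/def2-TZVP//B3LYP-D3(BJ)/def2-SVP raises the barrier, counted from the separated molecules, by 2.7 kcal/mol. Same basis set again, another functional. In electronic energy in the gas phase, the change from B3LYP-D3(BJ)/def2-SVP to ωB97M-V/def2-TZVP//B3LYP-D3(BJ)/def2-SVP raises the barrier, counted from the separated molecules, by 5.0 kcal/mol. The last level has a functional and a basis set of its own. In electronic energy in the gas phase, the change from B3LYP-D3(BJ)/def2-SVP to ωB97X-D/6-311+G(d,p)//B3LYP-D3(BJ)/def2-SVP raises the barrier, counted from the separated molecules, by 5.6 kcal/mol.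

Each shift is told. What are the barriers themselves, in the same order of levels? Level after level on the same structures (the saddle point and the minima on both sides, from B3LYP-D3(BJ)/def2-SVP), the barrier in electronic energy above the separated molecules in the gas phase reads 7.1 kcal/mol at B3LYP-D3(BJ)/def2-SVP, 6.3 kcal/mol at B3LYP-D3(BJ)/6-31G(d), 13.4 kcal/mol at M06-2X/def2-TZVP, 9.8 kcal/mol at PBE0-D3(BJ)/def2-TZVP, 12.1 kcal/mol at ωB97M-V/def2-TZVP and 12.7 kcal/mol at ωB97X-D/6-311+G(d,p).

One question remains: how does the product side stand against the two reactants? The geometry's own level has a reaction energy of -50.6 kcal/mol at B3LYP-D3(BJ)/def2-SVP in the gas phase, in electronic energy, between the separate, relaxed molecules of the two sides. The level with the other basis set has a reaction energy of -52.4 kcal/mol at B3LYP-D3(BJ)/6-31G(d)//B3LYP-D3(BJ)/def2-SVP in the gas phase, in electronic energy, between the separate, relaxed molecules of the two sides. The next two levels carry a reaction energy of -48.3 kcal/mol at M06-2X/def2-TZVP//B3LYP-D3(BJ)/def2-SVP in the gas phase, in electronic energy, between the separate, relaxed molecules of the two sides and a reaction energy of -51.1 kcal/mol at PBE0-D3(BJ)/def2-TZVP//B3LYP-D3(BJ)/def2-SVP in the gas phase, in electronic energy, between the separate, relaxed molecules of the two sides. The remaining two carry a reaction energy of -50.9 kcal/mol at ωB97M-V/def2-TZVP//B3LYP-D3(BJ)/def2-SVP in the gas phase, in electronic energy, between the separate, relaxed molecules of the two sides and a reaction energy of -48.7 kcal/mol at ωB97X-D/6-311+G(d,p)//B3LYP-D3(BJ)/def2-SVP in the gas phase, in electronic energy, between the separate, relaxed molecules of the two sides.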